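The bonds to be made and broken stand in the reaction `C/[C:8](O)=[C:5](/C)[CH2:6][CH:9]=O>>C[C@@:8]1(O)[C@@:5](C)([CH:9]=O)[CH2:6]1`: C6-C8 forms, C5-C9 forms and C6-C9 breaks. Two carbon-carbon bonds form, a carbon-carbon bond breaks and a carbon-carbon double bond becomes a single bond: this pattern the step shares with the other members of its class, steps that start from one molecule, all from a public data set, all recomputed at one level. For the class it counts which bonds change and which of them share an atom, nothing else in the molecule; no member has more than 10 non-hydrogen atoms. The reactant is an enol and an aldehyde in one molecule, on a main chain of five carbons. C8 bears a methyl group and the hydroxyl group and is joined by the double bond to C5. C5 bears the second methyl group and the methylene carbon C6, and C6 in turn bears the aldehyde carbon C9. C8 and C6 stand one atom apart, with C5 between them, and so do C5 and C9, with C6 between them. In the same step the aldehyde group passes from C6 to C5, and C6 takes C8 as its new neighbour. C8-C5 drops to a single bond. At the saddle point the reacting atoms C5, C6, C8 and C9 form a ring of four atoms. The product is a cyclopropanol: its new ring of three carbons holds C5, C6 and C8, with the hydroxyl and a methyl group on C8, the aldehyde group and a methyl group on C5, and two hydrogens on C6. The two barriers are taken from the minimum at the reactant end of the path; one level serves throughout, B3LYP-D3(BJ)/def2-SVP in the gas phase, for geometries and harmonic frequencies too; in this class one molecule passes through the saddle point. The zero-point energy is the vibrational energy left at absolute zero; the saddle point's share less the starting point's is added to the electronic barrier. This step's barrier is 65.8 kcal/mol in electronic energy and 64.2 kcal/mol with zero-point energy: a correction of -1.6 kcal/mol. Among 257 steps of this class the correction runs from -3.1 kcal/mol to -1.3 kcal/mol in four cases of five, with -2.0 kcal/mol as its median; the step told here lies inside that range. With 2.0 kcal/mol taken off, the electronic barrier met the barrier with zero-point energy within 1.1 kcal/mol in at least four of five counted steps; the same serves for a further step of the class. Applied here the rule yields 63.8 kcal/mol, the calculation 64.2 kcal/mol; that leaves 0.4 kcal/mol, which is inside the margin.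

How often such an estimate holds was counted on some computed cases of the class; for further cases it may hold less often.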